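`O=[C:1]=[CH:8]C(F)(F)F.CC(C(C)C)=[C:6]=[O:4]`

On the first ketene, a trifluoromethyl group and a hydrogen sit on C8, and C8 is joined to the carbonyl carbon C1. On the second, C6 carries the oxygen O4, and the carbon next to C6 bears a methyl and an isopropyl group. The step as drawn is `O=[C:1]=[CH:8]C(F)(F)F.CC(C(C)C)=[C:6]=[O:4]>>C/C(C(C)C)=[C:6]1\[C@H:8](C(F)(F)F)[C:1](=O)[O:4]1`.

Which bonds must change? C8-C6 forms and C1-O4 forms, while C8-C1 drops to a single bond and C6-O4 drops to a single bond. The product holds a four-membered ring, and the methyl and isopropyl groups stay on a carbon outside it. The step drawn here, read from left to right, is a [2+2] cycloaddition of two ketenes to a 4-alkylidene beta-lactone (the diketene type).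

What should such a step cost? The forecaster reasoned that the cumulated double bonds of both ketenes must be distorted and aligned, and that this work is what the barrier pays for. The step itself should be exothermic, with a new ring and an ester-like carbonyl as its result. The forecaster judged that the ring and the lost stabilisation of the cumulated bonds would temper that gain.

How high, then, is the barrier? The level is ωB97M-V/def2-TZVP//B3LYP-D3(BJ)/def2-SVP in the gas phase and the energies are given in electronic energy, unless something else is named; a barrier is counted from the separated molecules. For this saddle point the calculation arrives at a 27.2 kcal/mol barrier in electronic energy above the separated molecules at ωB97M-V/def2-TZVP//B3LYP-D3(BJ)/def2-SVP in the gas phase. The blind forecast of 22.0 kcal/mol for the barrier in electronic energy above the separated molecules at ωB97M-V/def2-TZVP//B3LYP-D3(BJ)/def2-SVP in the gas phase lies 5.2 kcal/mol under the calculated value.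

What separates the two ends of the step? Between them the calculation places a -31.1 kcal/mol reaction energy in electronic energy between the separate, relaxed molecules of the two sides at ωB97M-V/def2-TZVP//B3LYP-D3(BJ)/def2-SVP in the gas phase. The blind forecast of -20.0 kcal/mol for the reaction energy in electronic energy between the separate, relaxed molecules of the two sides at ωB97M-V/def2-TZVP//B3LYP-D3(BJ)/def2-SVP in the gas phase lies 11.1 kcal/mol over the calculated value.

Does the barrier keep its value when the same structures go to other levels? On the geometries optimised at B3LYP-D3(BJ)/def2-SVP, the saddle point's and those of the minima on both sides, the barrier in electronic energy above the separated molecules in the gas phase comes to 24.3 kcal/mol at B3LYP-D3(BJ)/def2-SVP, 29.2 kcal/mol at M06-2X/def2-TZVP, 22.4 kcal/mol at PBE0-D3(BJ)/def2-SVP, 29.3 kcal/mol at ωB97X-D/def2-TZVP and 27.2 kcal/mol at ωB97M-V/def2-TZVP.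

How far does each of these stand from the level that made the geometries? In electronic energy in the gas phase, the change from B3LYP-D3(BJ)/def2-SVP to M06-2X/def2-TZVP//B3LYP-D3(BJ)/def2-SVP raises the barrier, counted from the separated molecules, by 4.9 kcal/mol. In the same comparison, in electronic energy in the gas phase, the change from B3LYP-D3(BJ)/def2-SVP to ωB97X-D/def2-TZVP//B3LYP-D3(BJ)/def2-SVP raises the barrier, counted from the separated molecules, by 5.0 kcal/mol. Finally, in electronic energy in the gas phase, the change from B3LYP-D3(BJ)/def2-SVP to PBE0-D3(BJ)/def2-SVP//B3LYP-D3(BJ)/def2-SVP lowers the barrier, counted from the separated molecules, by 1.9 kcal/mol.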